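Question: for the addition of `N[C:8](=O)[OH:5]` to `C=[C:1]=[CH:9]C` giving `C=C(C(N)=O)C(C)O`, how high is the barrier, where does the transition state stand, and what are the lengths of the two carbon-oxygen bonds at the saddle point?

The forecaster thought at once of a four-centre addition, in which the acid's carbon-oxygen single bond would add across one of the two cumulated double bonds. The drawn structures fix the bookkeeping. C1-C8 forms, C9-O5 forms, and C8-O5 breaks. The reacting atoms C1, C8, O5 and C9 make a ring of four atoms at the transition state.

The forecaster reasoned that a four-membered arrangement of this kind should be costly, because the four orbitals could not overlap well at once. It reasoned further that the amino group on C8 would feed electron density into the carbonyl group and, mistakenly, that this would strengthen the bond that has to break; in fact that donation competes with donation from O5 and lessens the pi character of C8-O5. The forecaster judged that the methyl group on C9 might stabilise some positive character there, and that this help would count for little against the cost. The forecaster expected some release of energy, since a carbon-carbon bond and a carbon-oxygen bond would replace a carbon-oxygen bond and a pi bond. The forecaster concluded that such a step would place its transition state in the middle between the two sides. The breaking bond was expected to be strongly stretched, and the forming carbon-oxygen bond was expected to be somewhat longer still.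

Now the calculation, geometry before energy. The saddle point shows lengths of 1.75 Å for C1-C8 and 2.08 Å for C9-O5 and 1.59 Å for C8-O5 at the transition state. Of the two carbon-oxygen distances, C9-O5 at the transition state, 2.08 Å, is longer than C8-O5, 1.59 Å. For what comes next, the bond orders are of Wiberg's kind, in the IAO basis and the charges are IAO charges, at B3LYP-D3(BJ)/def2-SVP on the data set's geometries. On how far each bond has come: C1-C8 has made 62% of its change in bond order at the transition state, and C9-O5 has made 31% of its change in bond order. For the bond that breaks, C8-O5 has made 36% of its change in bond order. Over the whole ring, on average the three forming and breaking bonds stand at 43% of their change in bond order. The calculation also gives a synchronicity of 0.78 at the transition state. The charges at the two ends of the breaking bond are C8 with a charge of 0.52 e at the transition state and O5 with a charge of -0.56 e.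

The question of height needs a convention: barriers are counted from the separate reactants, each as the data set optimised it on its own; unless something else is named they are given in electronic energy, in the gas phase, at B3LYP-D3/TZVP. The energies are the RGD1 data set's own, at B3LYP-D3/TZVP; the set assigned the saddle point to this reaction with a trained classifier and reports no path followed from it at a DFT level; bond orders and charges are ours, at B3LYP-D3(BJ)/def2-SVP on the data set's geometries. For the forward direction the calculation gives a barrier of 50.6 kcal/mol in electronic energy at B3LYP-D3/TZVP in the gas phase (above the separate reactants, each as the data set optimised it on its own). The balance between the two sides comes out as a reaction energy of -24.6 kcal/mol in electronic energy at B3LYP-D3/TZVP in the gas phase (between the molecules of the two sides, each as the data set optimised it on its own). For the way back the calculation gives a 75.3 kcal/mol reverse barrier in electronic energy at B3LYP-D3/TZVP in the gas phase (above the product as the data set optimised it on its own).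

The verdicts come item by item. On the height: the blind forecast of 46.0 kcal/mol for the barrier in electronic energy at B3LYP-D3/TZVP in the gas phase (above the separate reactants, each as the data set optimised it on its own) came out 4.6 kcal/mol too low. On the place of the saddle point: the blind forecast that the transition state would be central holds: this is a central transition state. On the forming carbon-oxygen bond: the blind forecast of 2.05 Å for C9-O5 at the transition state came out 0.03 Å too short, which counts as a hit. On the breaking carbon-oxygen bond: the forecast of 1.95 Å for C8-O5 came out 0.36 Å too long. A second calculation, at the more reliable ωB97M-V/def2-TZVP//B3LYP-D3(BJ)/def2-SVP and with each molecule at its lowest located minimum, gives this step a forward barrier of 61.5 kcal/mol.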